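The question: in the step `CCC(C)(C)[S@H+:3][Si-:8](C)C>>CCC(C)(C)[S:3][SiH:8](C)C`, which bonds change, and where does its barrier stand among the barriers of its class? S3 carries a tertiary alkyl group, a carbon bearing two methyl groups and an ethyl group, along with H3 and Si8, and it has a formal positive charge. Si8, joined directly to S3, carries two methyl groups and has a formal negative charge. As drawn, from left to right, this step is a shift of a hydrogen from sulfur to silicon in the Lewis adduct of a silylene with a single thiol molecule, the second half of the insertion into the S-H bond, computed in the gas phase. Two bonds change: the S3-H3 bond breaks and the Si8-H3 bond forms. What is new in the product, `CCC(C)(C)[S:3][SiH:8](C)C`, is the Si8-H3 bond: Si8 now bears four substituents and no formal charge, and S3 bears two substituents and no formal charge. On geometries from B3LYP-D3(BJ)/def2-SVP throughout: electronic energies in the gas phase, with barriers from the reactant at its lowest located minimum. This step's barrier reads 12.8 kcal/mol at B3LYP-D3(BJ)/def2-SVP and 13.2 kcal/mol at B3LYP-D3(BJ)/def2-TZVP, a move by +0.4 kcal/mol. Computed alike, 141 steps of its class show a median move of +1.1 kcal/mol; between +0.3 kcal/mol and +1.5 kcal/mol fall eight of ten moves: this step lies inside that span. The B3LYP-D3(BJ)/def2-TZVP barrier of a next step computed alike is estimated from its B3LYP-D3(BJ)/def2-SVP barrier by adding the class's median, and 0.8 kcal/mol is the allowance: it held in eight of ten or more of these steps. If nothing is added, this step's barrier at B3LYP-D3(BJ)/def2-SVP is 0.4 kcal/mol off the one at B3LYP-D3(BJ)/def2-TZVP; the class's median added gives a sum of 13.9 kcal/mol, 0.7 kcal/mol away: within the allowance; here the barrier at B3LYP-D3(BJ)/def2-SVP taken as it is lies nearer than the sum. This step belongs to the 141 steps counted.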